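`[CH2:3]=[CH:6][CH:4]=[CH2:2].O=C/[CH:9]=[CH:1]/C(F)(F)F`

Both reactions start from the same diene, `[CH2:3]=[CH:6][CH:4]=[CH2:2]`, an open four-carbon chain with a methylene end at C3 and another at C2. Its partner in each case has a double bond between C9 and C1. C9 carries an aldehyde group in both members. C1 carries the group that varies: a trifluoromethyl group in `O=C/[CH:9]=[CH:1]/C(F)(F)F` and a 2-furyl ring in `O=C/[CH:9]=[CH:1]/c1ccco1`. The change therefore sits directly on an atom that gains a bond. C2-C1 forms, C3-C9 forms, and a six-membered ring closes. C6-C4 rises to a double bond, while C3-C6, C4-C2 and C9-C1 drop to single bonds.

What would a chemist make of the two groups from the drawings alone? The forecaster judged that the aldehyde on C9 would provide the main pull on the double bond. It reasoned that the trifluoromethyl group would reinforce that pull. The forecaster thought that the 2-furyl group would feed electrons into the double bond and partly cancel the pull. It also reasoned that the ring's conjugation would have to be disrupted at C1. The forecaster expected the trifluoromethyl member to have the lower barrier, and it guessed a size for the gap.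

What follows is electronic energy at ωB97M-V/def2-TZVP on geometries from B3LYP-D3(BJ)/def2-SVP in the gas phase wherever nothing else is named, with each barrier counted from the separated molecules. The blind forecast that the trifluoromethyl member would have the lower barrier holds: the barrier in electronic energy above the separated molecules at ωB97M-V/def2-TZVP//B3LYP-D3(BJ)/def2-SVP in the gas phase for the trifluoromethyl member, 14.1 kcal/mol, is lower than that for the 2-furyl member, 19.3 kcal/mol. On the size of the gap, the blind forecast of 2.5 kcal/mol for the gap by which the trifluoromethyl member would lie below the other, both barriers taken in electronic energy above the separated molecules at ωB97M-V/def2-TZVP//B3LYP-D3(BJ)/def2-SVP in the gas phase, came out 2.7 kcal/mol too small. Put as a plain difference between the two members, the barrier in electronic energy above the separated molecules at ωB97M-V/def2-TZVP//B3LYP-D3(BJ)/def2-SVP in the gas phase of the 2-furyl member lies 5.2 kcal/mol above that of the trifluoromethyl member.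

Now for the transition states. For all that follows, charges are IAO charges and bond orders are Wiberg bond orders in the IAO basis, at B3LYP-D3(BJ)/def2-SVP. The transition state is early in both members. The varied group stands on C1. The next bond to ask about is C2-C1, and beside it C3-C9. At the transition state of the trifluoromethyl member, C3-C9 is less advanced than C2-C1. How evenly do the two forming bonds change in each member? The synchronicity at the transition state of the trifluoromethyl member, 0.73, is smaller than that at the transition state of the 2-furyl member, 0.91.

The atom that bears the varied group comes next. The charge on C1 at the transition state of the 2-furyl member, -0.11 e, is more positive than that at the transition state of the trifluoromethyl member, -0.15 e. The overall progress and the other reacting carbons can be taken in one line. The two members are about the same in the mean share of their change in bond order that the two forming bonds have made, the charge on C3, the charge on C2 and the charge on C9, all at the transition state.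

What remains is where the step ends, in the rings of `O=C[C@H]1CC=CC[C@@H]1C(F)(F)F` and `O=C[C@H]1CC=CC[C@@H]1c1ccco1`. The reaction energy in electronic energy between the separate, relaxed molecules of the two sides at ωB97M-V/def2-TZVP//B3LYP-D3(BJ)/def2-SVP in the gas phase for the 2-furyl member, -40.5 kcal/mol, is higher than that for the trifluoromethyl member, -49.8 kcal/mol. A second set of barriers closes the comparison: the barrier in electronic energy above the separated molecules at B3LYP-D3(BJ)/def2-SVP in the gas phase for the 2-furyl member, 13.7 kcal/mol, is higher than that for the trifluoromethyl member, 6.5 kcal/mol.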